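A: In `F[Si:7](F)(F)[CH2:6]/[CH:2]=[CH:1]/Cl>>F[Si:7](F)(F)[C@H:1](Cl)[CH:2]=[CH2:6]`, the bonds to deal with are Si7-C1, which forms, and Si7-C6, which breaks. As drawn, from left to right, this step is a 1,3-silyl shift of an allylsilane.

B: What else changes in the drawing?

A: C2-C1 drops to a single bond and C6-C2 rises to a double bond. Si7 keeps its three fluorines, C1 carries the chlorine, and C6 is a methylene group on both sides.

B: Si7 moves from C6 to C1, with C2 between them. How far is it from each carbon at the transition state?

A: The optimised structure has 2.17 Å for Si7-C1 and 2.19 Å for Si7-C6 at the transition state. The end points of the path carry an Si7-C6 distance of 1.85 Å at the reactant end of the path and an Si7-C1 distance of 1.86 Å at the product end of the path.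

B: And in bond order?

A: Charges are IAO charges and bond orders are Wiberg bond orders in the IAO basis, at B3LYP-D3(BJ)/def2-SVP. The transition state has Si7-C1 with a bond order of 0.35 at the transition state and Si7-C6 with a bond order of 0.33.

B: Which of the two has moved further?

A: At the transition state, Si7-C6 is further along than Si7-C1. Si7-C6 has covered 62% of the way to its product bond order at the transition state, and Si7-C1 has covered 42% of the way to its product bond order.

B: And C6-C2 and C2-C1?

A: The same point has C6-C2 with a bond order of 1.31 and C2-C1 with a bond order of 1.24.

B: Where does that place the saddle point, and does the path stop anywhere on the way?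

A: On average the two forming and breaking bonds stand at 52% of their change in bond order, and the transition state is central. The path has a single stage.

B: Si7 is passing from C6 to C1. Which of these carbons takes up electrons on the way to the saddle point?

A: Si7 holds a charge of 1.78 e on Si7 at the reactant end of the path and a charge of 1.78 e on Si7 at the transition state. C6 has a charge of -0.58 e on C6 at the reactant end of the path and a charge of -0.46 e on C6 at the transition state. C1 has a charge of -0.15 e on C1 at the reactant end of the path and a charge of -0.33 e on C1 at the transition state.

B: How high is the climb?

A: Energies are given in free energy (harmonic, 1 atm) at ωB97X-D/def2-SVP//B3LYP-D3(BJ)/def2-SVP in the gas phase, unless something else is named, and a barrier is counted from the reactant at its lowest located minimum. The calculation gives a barrier of 51.9 kcal/mol in free energy (harmonic, 1 atm) above the reactant at its lowest located minimum at ωB97X-D/def2-SVP//B3LYP-D3(BJ)/def2-SVP in the gas phase.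

B: What does a continuum solvent change?

A: Going from the gas phase to the SMD (solvation model based on density) continuum model of acetonitrile at B3LYP-D3(BJ)/def2-SVP, in electronic energy, lowers the barrier, counted from the reactant at its lowest located minimum, by 1.8 kcal/mol.

B: Where does the step end?

A: The calculation closes the step with a reaction energy in free energy (harmonic, 1 atm) between the separate, relaxed molecules of the two sides at ωB97X-D/def2-SVP//B3LYP-D3(BJ)/def2-SVP in the gas phase that comes to 6.3 kcal/mol.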